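Notes to self on a blind forecast for this cycloaddition. The forecaster could see the drawn structures, the list of bonds that change, the method and the medium. It could not see any energy, length, bond order or charge from the calculation.

The reaction as drawn is `C[CH:7]=[N+:8]=[N-:2].COB(OC)[C:5]#[CH:9]>>COB(OC)[C:5]1=[CH:9][C@H:7](C)[N:8]=[N:2]1`. Partner A is `C[CH:7]=[N+:8]=[N-:2]`, which bears N2, C7 and N8, and partner B is `[CH:9]#[C:5]B(OC)OC`, which bears C5 and C9. Two bonds form: C7-C9 forms and N2-C5 forms. That closes a ring of five atoms in the product, with the methyl group on C7 and the boronic ester group on C5. In partner A the carbon C7 is drawn double-bonded to N8, which carries the formal positive charge, and N2 carries the formal negative charge. In partner B the triple bond runs between C5, which bears the boron, and the terminal carbon C9.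

Now the reasoning behind the guesses. The forecaster reasoned that the empty orbital on boron would draw electron density toward C5 and leave C9 as the electrophilic end of the alkyne. It reasoned that the methyl group on C7 would make that carbon the nucleophilic end of the dipole. From this the forecaster expected the carbon-carbon contact to be the tighter of the two at the saddle point, and it expected the nitrogen-carbon contact to be considerably longer. For the barrier the forecaster thought that boron and methyl would both ease the electronic climb, but it expected the ordering of a free complex into a cyclic arrangement to cost extra free energy. The forecaster argued that a polarised alkyne and an energy-releasing reaction should put the saddle point on the reactant side, with both new bonds still long.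

On to the calculation, geometry first. At the saddle point the reacting atoms form a ring of five atoms, and the optimised structure has a C7-C9 distance of 2.13 Å at the transition state. The forecast of 2.20 Å for C7-C9 is 0.07 Å longer than the calculated value and counts as a hit. For scale, the finished bond shows a C7-C9 distance of 1.49 Å at the product end of the path. The other contact comes out as an N2-C5 distance of 2.56 Å at the transition state. On this length, the forecast of 2.70 Å for N2-C5 is 0.14 Å longer than the calculated value and counts as a hit. Its end value is an N2-C5 distance of 1.45 Å at the product end of the path.

Next question: how far have the bonds come? A convention to note before the numbers: the bond orders are of Wiberg's kind, in the IAO basis and the charges are IAO charges, at B3LYP-D3(BJ)/def2-SVP. By that measure C7-C9 has made 33% of its change in bond order at the transition state, and N2-C5 has made 16% of its change in bond order. As a single figure, on average the two forming bonds stand at 25% of their change in bond order. Regarding the position of the saddle point, the blind forecast that the transition state would be early holds: this is an early transition state.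

Charge flow between the two molecules: partner A has given up 0.17 e of charge at the transition state, and partner B has taken up 0.17 e of charge at the transition state.

Last, the energies. Convention: what follows is free energy (harmonic, 1 atm) at B3LYP-D3(BJ)/def2-TZVP on geometries from B3LYP-D3(BJ)/def2-SVP in the gas phase wherever nothing else is named, with each barrier counted from the complex of the two partners. Across the whole step the calculation finds a reaction energy in free energy (harmonic, 1 atm) between the minima at the two ends of the path at B3LYP-D3(BJ)/def2-TZVP//B3LYP-D3(BJ)/def2-SVP in the gas phase that comes to -33.8 kcal/mol. The climb itself is a barrier in free energy (harmonic, 1 atm) above the complex of the two partners at B3LYP-D3(BJ)/def2-TZVP//B3LYP-D3(BJ)/def2-SVP in the gas phase that comes to 15.7 kcal/mol. For the barrier, the blind forecast of 19.0 kcal/mol for the barrier in free energy (harmonic, 1 atm) above the complex of the two partners at B3LYP-D3(BJ)/def2-TZVP//B3LYP-D3(BJ)/def2-SVP in the gas phase lies 3.3 kcal/mol over the calculated value.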